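On seeing the bridged azo compound, the forecaster thought of a retro-cycloaddition that throws out dinitrogen.

Structure first, for my own later use. The reactant is `CS[C@H]1[C@H](C)[C@@:1]2(C)[N:2]=[CH:3][C@@H:7]1[N:8]=[N:4]2`. C1 carries a methyl group and is bonded to N2 and N4. C7 carries a hydrogen and is bonded to C3 and N8. Three two-atom bridges join these two carbons: the imine pair N2 and C3, the azo pair N4 and N8, and the pair of saturated carbons bearing the methyl and the methylthio group. Two bonds must break, C1-N4 and N8-C7, and N4-N8 rises to a triple bond and leaves as dinitrogen. In the ring, C1-N2 rises to a double bond, C7-C3 rises to a double bond, and C3-N2 drops to a single bond. What stays behind is the six-membered ring `CS[C@@H]1C=CN=C(C)[C@H]1C`.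

The forecaster reasoned that the release of dinitrogen should make the step strongly downhill. It thought both breaking bonds should stretch only in a limited way beyond a normal single bond. The two ends were not equivalent to the forecaster. It reasoned that electron deficiency at C1 would be eased by the methyl group and by delocalisation into the neighbouring carbon-nitrogen double bond. At C7 it expected help only from the neighbouring double bond and from the methylthio group one atom away. The forecaster concluded that C1-N4 should stretch further than N8-C7. The forecaster argued that the very stable leaving molecule and the ready delocalisation should ease the barrier. The forecaster concluded that the transition state should be early on the strength of that energy release and the limited stretching.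

Energies next, and for those the convention: the level is ωB97X-D/def2-SVP//B3LYP-D3(BJ)/def2-SVP in the gas phase and the energies are given in enthalpy, unless something else is named; a barrier is counted from the reactant at its lowest located minimum. The whole step comes out with a reaction energy of -32.9 kcal/mol in enthalpy between the separate, relaxed molecules of the two sides at ωB97X-D/def2-SVP//B3LYP-D3(BJ)/def2-SVP in the gas phase. For the climb to the transition state, the calculation gives a 9.1 kcal/mol barrier in enthalpy above the reactant at its lowest located minimum at ωB97X-D/def2-SVP//B3LYP-D3(BJ)/def2-SVP in the gas phase. The blind forecast of 22.0 kcal/mol for the barrier in enthalpy above the reactant at its lowest located minimum at ωB97X-D/def2-SVP//B3LYP-D3(BJ)/def2-SVP in the gas phase lies 12.9 kcal/mol over the calculated value.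

Now the two breaking bonds, one at a time. The path starts with C1-N4 measuring 1.52 Å at the reactant end of the path and reaches C1-N4 measuring 1.78 Å at the transition state. The forecast of 2.15 Å for C1-N4 is 0.37 Å longer than the calculated value. For the other bond, the path starts with N8-C7 measuring 1.52 Å at the reactant end of the path and reaches N8-C7 measuring 1.84 Å at the transition state. The forecast of 1.85 Å for N8-C7 is 0.01 Å longer than the calculated value and counts as a hit. Side by side, C1-N4 at the transition state, 1.78 Å, is shorter than N8-C7, 1.84 Å. The forecast that C1-N4 would stretch further than N8-C7 does not hold.

Next, how far the bonding has come. The charges are IAO charges and the bond orders are of Wiberg's kind, in the IAO basis, at B3LYP-D3(BJ)/def2-SVP. The breaking pair carries C1-N4 with a bond order of 0.59 at the transition state and N8-C7 with a bond order of 0.57. In the ring, the structure has C1-N2 with a bond order of 1.22 and C7-C3 with a bond order of 1.23, next to C3-N2 with a bond order of 1.60. The departing nitrogen unit has N4-N8 with a bond order of 2.32. As progress figures, C1-N4 stands at 35% of its change in bond order, and N8-C7 stands at 38% of its change in bond order. On average the two breaking bonds stand at 37% of their change in bond order, with a synchronicity of 0.95 at the transition state. N8-C7 and C1-N4 are about equally far along at the transition state. The path runs in one stage. The blind forecast that the transition state would be early holds: this is an early transition state.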